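On the board we have `C[C@@H:3]1[C:2](=O)[CH:8]=[C:4]1C1CC1>>C/[CH:3]=[C:4](/C1CC1)[CH:8]=[C:2]=O`. The ring on the left holds four carbons. C3 carries a methyl group and a hydrogen, and it is bonded to the carbonyl carbon C2. C4 carries the cyclopropyl group and is joined to C8 by the ring double bond, and C8 holds one hydrogen. The bond that breaks, C2-C3, therefore has the carbonyl carbon at one end and the methyl-bearing carbon at the other. Reading across the arrow, C2-C3 breaks. C2-C8 rises to a double bond, C4-C3 rises to a double bond, and C8-C4 drops to a single bond. On the right, C2 is bonded to the oxygen and to C8, the four-carbon ring is open, and the cyclopropyl group is still on C4.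

As drawn, from left to right, this step is an electrocyclic ring opening of a cyclobutenone to a vinylketene.

Three things are open for us at this board. How high is the barrier for this step, and from which point on the path do we count it? What becomes of that number if we keep the structures and change the level? And where does the step end, in energy, relative to its start?

What follows is electronic energy at ωB97M-V/def2-TZVP on geometries from B3LYP-D3(BJ)/def2-SVP in the gas phase, with each barrier counted from the reactant at its lowest located minimum, wherever nothing else is named. For this step the calculation finds a 32.0 kcal/mol barrier at ωB97M-V/def2-TZVP//B3LYP-D3(BJ)/def2-SVP in the gas phase, in electronic energy, above the reactant at its lowest located minimum.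

Now let us look at the starting point of the count. The path has a minimum of its own at its reactant end, and we can count the same saddle point from there. Taken from that end, the step has a 31.3 kcal/mol barrier at ωB97M-V/def2-TZVP//B3LYP-D3(BJ)/def2-SVP in the gas phase, in electronic energy, above the minimum at the reactant end of the path.

Next comes the level of theory. We hold the geometries and vary the method alone. Keeping the structures of the saddle point and of the minima on both sides as B3LYP-D3(BJ)/def2-SVP gave them, the barrier in electronic energy above the reactant at its lowest located minimum in the gas phase is 29.4 kcal/mol at B3LYP-D3(BJ)/def2-SVP, 28.1 kcal/mol at B3LYP-D3(BJ)/def2-TZVP, 31.7 kcal/mol at M06-2X/6-311+G(d,p) and 32.0 kcal/mol at ωB97M-V/def2-TZVP.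

We can also set two of these against the level that produced the geometries. In electronic energy in the gas phase, the change from B3LYP-D3(BJ)/def2-SVP to B3LYP-D3(BJ)/def2-TZVP//B3LYP-D3(BJ)/def2-SVP lowers the barrier, counted from the reactant at its lowest located minimum, by 1.3 kcal/mol. In electronic energy in the gas phase, the change from B3LYP-D3(BJ)/def2-SVP to M06-2X/6-311+G(d,p)//B3LYP-D3(BJ)/def2-SVP raises the barrier, counted from the reactant at its lowest located minimum, by 2.3 kcal/mol.

That leaves the question of where the step leads. The step comes with a reaction energy of 0.4 kcal/mol at B3LYP-D3(BJ)/def2-SVP in the gas phase, in electronic energy, between the minima at the two ends of the path. The same path has a reaction energy of 2.1 kcal/mol at ωB97M-V/def2-TZVP//B3LYP-D3(BJ)/def2-SVP in the gas phase, in electronic energy, between the minima at the two ends of the path.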